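I start from the drawing: `CCO[C@H:6]1[O:7][CH:2]=[C:8]1C>>CCO/[CH:6]=[C:8](\C)[CH:2]=[O:7]`. The reactant holds a four-membered ring of three carbons and one oxygen. C6 carries the ethoxy group and one hydrogen, and it is bonded to O7 and C8. C8 carries the methyl group and a double bond to C2. C2 carries one hydrogen and is bonded to O7.

Now the changes. O7-C6 breaks, and that opens the ring. O7-C2 rises to a double bond. C8-C6 rises to a double bond. C2-C8 drops to a single bond. The ethoxy group stays on C6, and the methyl group stays on C8. As drawn, from left to right, this step is a four-electron ring opening of a 2H-oxete.

One saddle point stands between these two minima. How high is it? What does its height come to with another level on the same geometries? What does a continuum around the molecule do to it? I leave those questions open and fix my convention. Energies are given in electronic energy at ωB97M-V/def2-TZVP//B3LYP-D3(BJ)/def2-SVP in the gas phase, unless something else is named, and a barrier is counted from the reactant at its lowest located minimum.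

With that settled, this step carries a barrier of 14.8 kcal/mol in electronic energy above the reactant at its lowest located minimum at ωB97M-V/def2-TZVP//B3LYP-D3(BJ)/def2-SVP in the gas phase. Now I keep the geometries and change the level. Side by side, on the geometries optimised at B3LYP-D3(BJ)/def2-SVP, the saddle point's and those of the minima on both sides, the barrier in electronic energy above the reactant at its lowest located minimum in the gas phase comes to 12.0 kcal/mol at B3LYP-D3(BJ)/def2-SVP, 17.0 kcal/mol at M06-2X/def2-TZVP, 15.0 kcal/mol at PBE0-D3(BJ)/def2-SVP, 14.3 kcal/mol at ωB97X-D/def2-TZVP and 14.8 kcal/mol at ωB97M-V/def2-TZVP.

I take the geometry's own level as my reference and go through the shifts one at a time. For the first, in electronic energy in the gas phase, the change from B3LYP-D3(BJ)/def2-SVP to M06-2X/def2-TZVP//B3LYP-D3(BJ)/def2-SVP raises the barrier, counted from the reactant at its lowest located minimum, by 5.1 kcal/mol. Next, in electronic energy in the gas phase, the change from B3LYP-D3(BJ)/def2-SVP to PBE0-D3(BJ)/def2-SVP//B3LYP-D3(BJ)/def2-SVP raises the barrier, counted from the reactant at its lowest located minimum, by 3.1 kcal/mol. Then, in electronic energy in the gas phase, the change from B3LYP-D3(BJ)/def2-SVP to ωB97X-D/def2-TZVP//B3LYP-D3(BJ)/def2-SVP raises the barrier, counted from the reactant at its lowest located minimum, by 2.4 kcal/mol.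

The medium comes last. I begin with the conductor-like model: going from the gas phase to a conductor-like polarizable continuum model of acetonitrile at B3LYP-D3(BJ)/def2-SVP, in electronic energy, lowers the barrier, counted from the reactant at its lowest located minimum, by 2.2 kcal/mol. With the other model, going from the gas phase to the SMD (solvation model based on density) continuum model of acetonitrile at B3LYP-D3(BJ)/def2-SVP, in electronic energy, lowers the barrier, counted from the reactant at its lowest located minimum, by 1.8 kcal/mol. Now the second solvent: going from the gas phase to a conductor-like polarizable continuum model of toluene at B3LYP-D3(BJ)/def2-SVP, in electronic energy, lowers the barrier, counted from the reactant at its lowest located minimum, by 1.2 kcal/mol. Its other model completes the four: going from the gas phase to the SMD (solvation model based on density) continuum model of toluene at B3LYP-D3(BJ)/def2-SVP, in electronic energy, moves the barrier, counted from the reactant at its lowest located minimum, by 0.8 kcal/mol, which counts as about the same.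

Where does the step lead? The step ends with a -24.6 kcal/mol reaction energy in electronic energy between the minima at the two ends of the path at ωB97M-V/def2-TZVP//B3LYP-D3(BJ)/def2-SVP in the gas phase. The same step shows a -29.5 kcal/mol reaction energy in electronic energy between the minima at the two ends of the path at B3LYP-D3(BJ)/def2-SVP in the gas phase.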